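In `C[C:8]1=[C:4](F)[N:5](C)[C:6](=[O:3])[C:9]1=O>>C[C:8](/[C:4](F)=[N:5]/C)=[C:9]=O.[C-:6]#[O+:3]`, what exactly has to be broken, and what has to be made? Two ring bonds have to break: N5-C6 and C6-C9. Between atoms that start apart, no new bond forms. The ring as drawn has five atoms, N5, C6, C9, C8 and C4, and C6 is the ring carbon that bears O3. Cut both bonds and C6 leaves the ring with O3 as carbon monoxide, `[C-]#[O+]`, with C6-O3 rising to a triple bond. What remains has to be rebuilt from the bonds it still has. N5-C4 rises to a double bond. C8-C4 drops to a single bond. C9-C8 rises to a double bond, and C9 keeps its oxygen, so the open chain ends in a ketene unit. The fluorine stays on C4, and the methyl groups stay on N5 and C8. That chain is `C/N=C(\F)C(C)=C=O`. The step drawn here, read from left to right, is a loss of carbon monoxide from a pyrrole-2,3-dione to an imidoylketene.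

The drawing gives no energy for any of this, and a careful reader asks where a barrier comes from before accepting it. The saddle point and the minima on both sides were optimised at B3LYP-D3(BJ)/def2-SVP, in gas phase; every other level here is a single point on those structures. Energies are given in electronic energy at B3LYP-D3(BJ)/def2-SVP in the gas phase, unless something else is named, and a barrier is counted from the reactant at its lowest located minimum. Two questions stand open. How high is the barrier at the level of the optimisation? And what happens to that number at each other level?

Take the shifts before the barriers. Start with the one level that shares its basis set with the optimisation: in electronic energy in the gas phase, the change from B3LYP-D3(BJ)/def2-SVP to ωB97X-D/def2-SVP//B3LYP-D3(BJ)/def2-SVP raises the barrier, counted from the reactant at its lowest located minimum, by 6.5 kcal/mol. The next level changes the basis set too: in electronic energy in the gas phase, the change from B3LYP-D3(BJ)/def2-SVP to ωB97M-V/def2-TZVP//B3LYP-D3(BJ)/def2-SVP lowers the barrier, counted from the reactant at its lowest located minimum, by 1.9 kcal/mol. Then there is the remaining single point: in electronic energy in the gas phase, the change from B3LYP-D3(BJ)/def2-SVP to M06-2X/6-311+G(d,p)//B3LYP-D3(BJ)/def2-SVP lowers the barrier, counted from the reactant at its lowest located minimum, by 2.5 kcal/mol.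

What, then, are the barriers themselves? The starting point of those shifts is a barrier in electronic energy above the reactant at its lowest located minimum at B3LYP-D3(BJ)/def2-SVP in the gas phase that comes to 40.6 kcal/mol. The saddle point then carries a barrier in electronic energy above the reactant at its lowest located minimum at ωB97X-D/def2-SVP//B3LYP-D3(BJ)/def2-SVP in the gas phase that comes to 47.1 kcal/mol. The next single point yields a barrier in electronic energy above the reactant at its lowest located minimum at ωB97M-V/def2-TZVP//B3LYP-D3(BJ)/def2-SVP in the gas phase that comes to 38.7 kcal/mol. The remaining one brings a barrier in electronic energy above the reactant at its lowest located minimum at M06-2X/6-311+G(d,p)//B3LYP-D3(BJ)/def2-SVP in the gas phase that comes to 38.1 kcal/mol.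

One question is left, and it concerns the far end of the path. What does it take to reach the imidoylketene and carbon monoxide as separate molecules? Here the calculation has a reaction energy in electronic energy between the separate, relaxed molecules of the two sides at B3LYP-D3(BJ)/def2-SVP in the gas phase that comes to 32.4 kcal/mol. The level that shares its basis set brings a reaction energy in electronic energy between the separate, relaxed molecules of the two sides at ωB97X-D/def2-SVP//B3LYP-D3(BJ)/def2-SVP in the gas phase that comes to 35.3 kcal/mol. Next stands a reaction energy in electronic energy between the separate, relaxed molecules of the two sides at ωB97M-V/def2-TZVP//B3LYP-D3(BJ)/def2-SVP in the gas phase that comes to 22.8 kcal/mol. The remaining single point yields a reaction energy in electronic energy between the separate, relaxed molecules of the two sides at M06-2X/6-311+G(d,p)//B3LYP-D3(BJ)/def2-SVP in the gas phase that comes to 22.4 kcal/mol.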